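Start with what is drawn. The reactant `FC(F)[CH2:8]/[CH:6]=[CH:1]\[CH:3]=[CH2:5]` carries a difluoromethyl group on C8, and C8 also bears the hydrogen H8 that is going to move. Next to C8 stands the chain of four carbons C6, C1, C3 and C5, drawn with double bonds between C6 and C1 and between C3 and C5, and C5 is a plain methylene end with nothing on it but hydrogen. The product `FC(F)/[CH:8]=[CH:6]/[CH:1]=[CH:3]\[CH3:5]` keeps the difluoromethyl group on C8, but the former H8 now belongs to C5, which has become a methyl group.

Reading one structure against the other gives the list of changes. H8-C8 breaks and H8-C5 forms. C8-C6 rises to a double bond, and C6-C1 drops to a single bond. C1-C3 rises to a double bond, and C3-C5 drops to a single bond. The diene has slid one position along the chain toward the fluorinated carbon, and one hydrogen has crossed from one end of the five-carbon unit to the other, all in the same step.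

How high is the saddle point for this shift? And once a figure is quoted, what exactly is it counted from, and with which method? A convention has to be fixed for that: energies are given in electronic energy at ωB97M-V/def2-TZVP//B3LYP-D3(BJ)/def2-SVP in the gas phase, unless something else is named, and a barrier is counted from the reactant at its lowest located minimum.

On that footing the calculation finds a 39.5 kcal/mol barrier in electronic energy above the reactant at its lowest located minimum at ωB97M-V/def2-TZVP//B3LYP-D3(BJ)/def2-SVP in the gas phase.

Where does the count begin? There is only one molecule here, yet it has several minima. Following the path back from the saddle point ends in a minimum of its own, and from there the same saddle point shows a 37.1 kcal/mol barrier in electronic energy above the minimum at the reactant end of the path at ωB97M-V/def2-TZVP//B3LYP-D3(BJ)/def2-SVP in the gas phase.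

What do other methods make of the same geometries? Side by side, with the saddle point and the minima on both sides kept as optimised at B3LYP-D3(BJ)/def2-SVP, the barrier in electronic energy above the reactant at its lowest located minimum in the gas phase comes to 36.0 kcal/mol at B3LYP-D3(BJ)/def2-SVP, 39.2 kcal/mol at M06-2X/6-311+G(d,p), 38.8 kcal/mol at ωB97X-D/6-311+G(d,p) and 39.5 kcal/mol at ωB97M-V/def2-TZVP. Taken as a shift, set against B3LYP-D3(BJ)/def2-SVP, M06-2X/6-311+G(d,p)//B3LYP-D3(BJ)/def2-SVP raises the barrier, counted from the reactant at its lowest located minimum, by 3.2 kcal/mol, both in electronic energy in the gas phase. Likewise, set against B3LYP-D3(BJ)/def2-SVP, ωB97X-D/6-311+G(d,p)//B3LYP-D3(BJ)/def2-SVP raises the barrier, counted from the reactant at its lowest located minimum, by 2.8 kcal/mol, both in electronic energy in the gas phase.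

What does a surrounding medium do to the figure? For the polar case, going from the gas phase to the SMD (solvation model based on density) continuum model of acetonitrile at B3LYP-D3(BJ)/def2-SVP, in electronic energy, moves the barrier, counted from the reactant at its lowest located minimum, by 0.3 kcal/mol, which counts as about the same. With the other treatment of that medium, going from the gas phase to a conductor-like polarizable continuum model of acetonitrile at B3LYP-D3(BJ)/def2-SVP, in electronic energy, moves the barrier, counted from the reactant at its lowest located minimum, by 0.1 kcal/mol, which counts as about the same. For the hydrocarbon medium, going from the gas phase to the SMD (solvation model based on density) continuum model of toluene at B3LYP-D3(BJ)/def2-SVP, in electronic energy, moves the barrier, counted from the reactant at its lowest located minimum, by 0.3 kcal/mol, which counts as about the same. Finally, going from the gas phase to a conductor-like polarizable continuum model of toluene at B3LYP-D3(BJ)/def2-SVP, in electronic energy, moves the barrier, counted from the reactant at its lowest located minimum, by 0.0 kcal/mol, which counts as about the same.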